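`C[C:1](C(F)(F)F)=[CH2:9].C1CC1[C:5](=[O:6])[O:4][OH:3]>>C[C@:1]1(C(F)(F)F)[CH2:9][O:3]1.C1CC1[C:5]([OH:6])=[O:4]`

`C[C:1](C(F)(F)F)=[CH2:9].O=[N+]([O-])c1cccc([C:5](=[O:6])[O:4][OH:3])c1>>C[C@@:1]1(C(F)(F)F)[CH2:9][O:3]1.O=[N+]([O-])c1cccc([C:5]([OH:6])=[O:4])c1`

Taken from left to right as drawn, the one reaction is an epoxidation of an alkene by a peracid (the Prilezhaev reaction) and so is the other.

Between the two left-hand sides one thing changes: the group on C5 of the peracid, a cyclopropyl group in the cyclopropyl member and a 3-nitrophenyl group in the 3-nitrophenyl member. Each left-hand side holds two molecules: that peracid and an alkene with a methyl and a trifluoromethyl group on C1 and the methylene carbon C9 at its end. Each right-hand side also holds two molecules: an epoxide and a carboxylic acid that carries the varied group. Three bonds form in both members: C9-O3 and C1-O3, which close the epoxide ring, and H3-O6, the oxygen-hydrogen bond of the acid. Two bonds break: O3-H3 and O3-O4. As drawn, C9-C1 drops to a single bond, C5-O6 drops to a single bond, and O4-C5 rises to a double bond. On both sides the varied group stands on C5, an atom whose bonds change, and on the right-hand side it belongs to the acid. The cyclopropyl group is a three-membered carbon ring. One of its carbons is bonded directly to C5. The 3-nitrophenyl group is a benzene ring, also bonded directly to C5 through one ring carbon. Its nitro group stands further off, meta to that carbon.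

Gas phase and electronic energy are common to the four reaction energies; two reaction energies within 1.0 kcal/mol of each other are too close to call; otherwise the more negative one is named as the lower; the structures of reactants and products were optimised once, at B3LYP-D3(BJ)/def2-SVP, and both levels use them; both reaction energies are defined alike: the difference between the separate, relaxed molecules of the two sides, with the left-hand side subtracted.

At B3LYP/def2-SVP the reaction energy of the cyclopropyl member is -47.9 kcal/mol and that of the 3-nitrophenyl member -49.8 kcal/mol, so that the 3-nitrophenyl member lies 1.9 kcal/mol lower.

At B3LYP-D3(BJ)/def2-SVP the cyclopropyl member shows a reaction energy of -47.9 kcal/mol, the 3-nitrophenyl member one of -49.8 kcal/mol; the 3-nitrophenyl member's reaction energy is the lower of the two, by 1.9 kcal/mol.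

Run the 3-nitrophenyl member's reaction forwards and the cyclopropyl member's backwards, on paper: the energy of that exchange is the 3-nitrophenyl member's reaction energy less the cyclopropyl member's.

Putting B3LYP-D3(BJ)/def2-SVP in place of B3LYP/def2-SVP shifts the cyclopropyl member's reaction energy by 0.0 kcal/mol and the 3-nitrophenyl member's by 0.0 kcal/mol: the difference stays at -1.9 kcal/mol, the same to the tenth.

For 570 pairs from 412 reactions of the class, signs aside, the median is 0.1 kcal/mol for a reaction energy's shift and 0.1 kcal/mol for a difference's change, and 0.2 kcal/mol bounds the change in eight pairs out of ten; of 315 pairs with a lower member at B3LYP/def2-SVP, that member is still the lower at B3LYP-D3(BJ)/def2-SVP in 309, the other one in none, and the call is too close in 6; that count includes this pair.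

Looking ahead to the next pair of this class, take the difference at B3LYP-D3(BJ)/def2-SVP to be its value at B3LYP/def2-SVP: within 0.2 kcal/mol of that value eight times out of ten; the lower member stays the lower in 309 of 315 pairs that can be ranked; single reaction energies are shifted no more than differences in this class: 0.1 kcal/mol against 0.1 kcal/mol in the median; what is measured is the change of level, not the error of either level.

In this pair the difference is the same to the tenth at both settings, within the rule's 0.2 kcal/mol; at B3LYP/def2-SVP as at B3LYP-D3(BJ)/def2-SVP, the lower reaction energy belongs to the 3-nitrophenyl member.

How often such an estimate holds was counted on some computed cases of the class; for further cases it may hold less often.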